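`CN(C)C(=O)[C:6]1=[CH:8][CH2:9][O:7][S@:1](=O)[CH2:5]1`

How high is the barrier of the step below, and how does that number shift with the kind of energy and the level of theory?

The dimethylamide group sits on C6, a ring carbon double-bonded to C8 and single-bonded to the methylene C5. C5 is bonded to S1, which bears a doubly bonded oxygen and O7, and O7 is bonded to the methylene C9, itself bonded to C8. The ring has six atoms. The reaction as drawn is `CN(C)C(=O)[C:6]1=[CH:8][CH2:9][O:7][S@:1](=O)[CH2:5]1>>CN(C)C(=O)[C:6]([CH:8]=[CH2:9])=[CH2:5].O=[S:1]=[O:7]`. Two bonds break, C5-S1 and C9-O7. C6-C8 drops to a single bond, C5-C6 and C8-C9 rise to double bonds, and O7-S1 gains double-bond character. The step drawn here, read from left to right, is a retro-hetero-Diels-Alder loss of sulfur dioxide from a sultine to a diene.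

The forecaster reasoned that the ring was weak at the carbon-sulfur bond and at the carbon-oxygen bond. The carbon-oxygen bond should cleave readily because departing sulfur dioxide would be an excellent leaving unit. The amide group on C6 should slightly lower the transition state, since the new double bond at C6 would gain conjugation with the carbonyl. The forecaster reasoned that the lost ring, the conjugated diene and the very stable sulfur dioxide should outweigh the two lost sigma bonds; it expected the step to run modestly downhill in electronic energy.

The level is ωB97M-V/def2-TZVP//B3LYP-D3(BJ)/def2-SVP in the gas phase and the energies are given in electronic energy, unless something else is named; a barrier is counted from the reactant at its lowest located minimum. For this saddle point the calculation gives a barrier of 27.5 kcal/mol in electronic energy above the reactant at its lowest located minimum at ωB97M-V/def2-TZVP//B3LYP-D3(BJ)/def2-SVP in the gas phase. On the height of the saddle point, the blind forecast of 27.0 kcal/mol for the barrier in electronic energy above the reactant at its lowest located minimum at ωB97M-V/def2-TZVP//B3LYP-D3(BJ)/def2-SVP in the gas phase was 0.5 kcal/mol too low, which counts as a hit.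

Zero-point energy is the next term, and with it the step has a barrier of 25.5 kcal/mol in electronic energy with zero-point energy above the reactant at its lowest located minimum at ωB97M-V/def2-TZVP//B3LYP-D3(BJ)/def2-SVP in the gas phase. The enthalpy of activation is the enthalpy of the transition state minus that of the reactant: the electronic difference plus the zero-point and thermal terms and the pressure-volume term. In that kind of energy the step shows a barrier of 25.8 kcal/mol in enthalpy above the reactant at its lowest located minimum at ωB97M-V/def2-TZVP//B3LYP-D3(BJ)/def2-SVP in the gas phase. Harmonic free energy comes next, with a barrier of 25.0 kcal/mol in free energy (harmonic, 1 atm) above the reactant at its lowest located minimum at ωB97M-V/def2-TZVP//B3LYP-D3(BJ)/def2-SVP in the gas phase. The Grimme treatment of the low modes yields a barrier of 25.1 kcal/mol in free energy (low modes after Grimme, 1 atm) above the reactant at its lowest located minimum at ωB97M-V/def2-TZVP//B3LYP-D3(BJ)/def2-SVP in the gas phase. The molar standard state comes last, first for the harmonic treatment, with a barrier of 25.0 kcal/mol in free energy (harmonic, 1 M) above the reactant at its lowest located minimum at ωB97M-V/def2-TZVP//B3LYP-D3(BJ)/def2-SVP in the gas phase. The Grimme treatment on that standard state has a barrier of 25.1 kcal/mol in free energy (low modes after Grimme, 1 M) above the reactant at its lowest located minimum at ωB97M-V/def2-TZVP//B3LYP-D3(BJ)/def2-SVP in the gas phase.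

Now the same geometries at other levels. On the geometries optimised at B3LYP-D3(BJ)/def2-SVP, the saddle point's and those of the minima on both sides, the barrier in electronic energy above the reactant at its lowest located minimum in the gas phase comes to 23.6 kcal/mol at B3LYP-D3(BJ)/def2-SVP, 21.2 kcal/mol at B3LYP/6-31G(d), 32.1 kcal/mol at M06-2X/6-31G(d), 26.5 kcal/mol at ωB97X-D/def2-TZVP and 27.5 kcal/mol at ωB97M-V/def2-TZVP. Taking the levels in turn, set against B3LYP-D3(BJ)/def2-SVP, B3LYP/6-31G(d)//B3LYP-D3(BJ)/def2-SVP lowers the barrier, counted from the reactant at its lowest located minimum, by 2.4 kcal/mol, both in electronic energy in the gas phase. Next, set against B3LYP-D3(BJ)/def2-SVP, M06-2X/6-31G(d)//B3LYP-D3(BJ)/def2-SVP raises the barrier, counted from the reactant at its lowest located minimum, by 8.5 kcal/mol, both in electronic energy in the gas phase. Then, set against B3LYP-D3(BJ)/def2-SVP, ωB97X-D/def2-TZVP//B3LYP-D3(BJ)/def2-SVP raises the barrier, counted from the reactant at its lowest located minimum, by 2.9 kcal/mol, both in electronic energy in the gas phase.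

The step ends with a reaction energy in electronic energy between the minima at the two ends of the path at ωB97M-V/def2-TZVP//B3LYP-D3(BJ)/def2-SVP in the gas phase that comes to 4.6 kcal/mol. The path also carries a reaction energy in electronic energy between the minima at the two ends of the path at B3LYP-D3(BJ)/def2-SVP in the gas phase that comes to 8.7 kcal/mol. Separating the products yields a reaction energy in electronic energy between the separate, relaxed molecules of the two sides at ωB97M-V/def2-TZVP//B3LYP-D3(BJ)/def2-SVP in the gas phase that comes to 11.3 kcal/mol. The blind forecast of -6.0 kcal/mol for the reaction energy in electronic energy between the separate, relaxed molecules of the two sides at ωB97M-V/def2-TZVP//B3LYP-D3(BJ)/def2-SVP in the gas phase was 17.3 kcal/mol too low.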